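`C[C:5]1=[CH:4][S:7][C@H:9]1c1ccoc1>>C/[C:5]([CH:4]=[S:7])=[CH:9]\c1ccoc1`

`CC(C)O[C@@H:9]1[C:5](C)=[CH:4][S:7]1>>CC(C)O/[CH:9]=[C:5](\C)[CH:4]=[S:7]`

The pair shown is made of two reactions of a single class: each time, from left to right as drawn, a four-electron ring opening of a 2H-thiete.

The 3-furyl member and the isopropoxy member share one core. On the left-hand side of each stands a four-membered ring of C4, C5, C9 and S7, with a double bond between C4 and C5, a methyl group on C5, and one hydrogen on each of C4 and C9. S7 bridges C4 and C9, and C9 closes the ring through its bond to C5. On the right-hand side of each stands an open chain: S7 at one end, then C4, C5 and C9, with the methyl group on C5. S7-C9 breaks, so the ring opens. S7-C4 rises to a double bond, C5-C9 rises to a double bond, and C4-C5 drops to a single bond. The one group that is changed stands on C9. In the 3-furyl member it is the 3-furyl group, bound to C9 through a ring carbon; in the isopropoxy member it is the isopropoxy group, bound to C9 through its oxygen. On the left-hand side the group sits directly on a ring atom whose bonds change. On the right-hand side it sits on that same atom, C9, at the end of the chain opposite S7.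

Lower means more negative or less positive, and a lower member is named only where the two differ by more than 1.0 kcal/mol; the four numbers rest on the structures optimised at B3LYP-D3(BJ)/def2-SVP, on which the harmonic frequencies are computed at the same level; the four reaction energies are computed at B3LYP-D3(BJ)/def2-SVP for the gas phase; a reaction energy is, for both members, the difference between the reactant and the product, each at its lowest located minimum, left-hand side subtracted from right-hand side; free energy is meant at 298.15 K, with each molecule as an ideal gas at 1 atm.

Taken in electronic energy, the reaction energy is -12.9 kcal/mol in the 3-furyl member's case and -15.8 kcal/mol in the isopropoxy member's: a difference of 2.9 kcal/mol, and the isopropoxy member lies lower.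

The 3-furyl member has a reaction energy of -12.7 kcal/mol in free energy, the isopropoxy member one of -16.5 kcal/mol; the isopropoxy member's reaction energy is the lower of the two, by 3.8 kcal/mol.

Run the isopropoxy member's reaction forwards and the 3-furyl member's backwards, on paper: the energy of that exchange is the isopropoxy member's reaction energy less the 3-furyl member's.

The shifts from electronic energy to free energy are +0.2 kcal/mol (the 3-furyl member) and -0.7 kcal/mol (the isopropoxy member); that takes the difference from -2.9 kcal/mol to -3.8 kcal/mol: a change of 0.9 kcal/mol.

For 87 counted pairs from 82 reactions of the class, this change of the kind of energy shifts a reaction energy by 0.7 kcal/mol and the difference within a pair by 0.3 kcal/mol, median sizes; in eight pairs out of ten the difference changes by at most 0.7 kcal/mol; a lower member is named in electronic energy in 64 pairs; in free energy that member stays lower in 63, gives way in none, and the call is too close in 1; this pair is one of the pairs counted for the class.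

If a further pair from the class is to be judged, no correction is applied: the difference in electronic energy is taken over in free energy, and eight times out of ten that misses by 0.7 kcal/mol or less; the ranking is kept in 63 of 64 ranked pairs; a difference changes by 0.3 kcal/mol in the median, a reaction energy on its own shifts by 0.7 kcal/mol: at least twice as much; agreement between the two settings is counted; the accuracy of the harmonic treatment is a separate matter.

For this pair the rule is off by 0.9 kcal/mol, a miss outside the 0.7 kcal/mol that covers eight pairs in ten; the ranking is the same both times: the isopropoxy member lies lower in electronic energy and in free energy.

How often such an estimate holds was counted on some computed cases of the class; for further cases it may hold less often.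

On the same geometries the more reliable ωB97M-V/def2-TZVP gives electronic reaction energies of -5.2 kcal/mol for the 3-furyl member and -9.6 kcal/mol for the isopropoxy member.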